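I have two reactions to work through, and I put them down as drawn: `N=[C:4]1[CH2:2][C:6](=O)[CH2:3]1>>O=[C:6]=[CH2:2].N=[C:4]=[CH2:3]` and `N[C:11](O[N:10]=[CH2:1])=[O:7]>>N[C:11]12O[N:10]1[CH2:1][O:7]2`. I call them the first reaction and the second reaction, in that order. They share no molecule. I take them one at a time.

I start with the first reaction. What goes in? One molecule, `N=[C:4]1[CH2:2][C:6](=O)[CH2:3]1`. I read it as a ring of four carbons. C4 carries an imine nitrogen outside the ring, held by a double bond. C6 carries a carbonyl oxygen, also outside the ring. Between them are two methylene groups, C2 and C3. Going round, I meet C4, C2, C6, C3, and then C4 again. C4 and C6 are not bonded to each other. Each methylene is bonded to both of them.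

Which bonds change? I hold the left side against the right side. C2-C4 breaks. C3-C6 breaks. These two ring bonds have no atom in common. The other two ring bonds stay and change their kind. C2-C6 rises to a double bond. C3-C4 rises to a double bond. I commit to that: the ring is cut into two pieces. C2 leaves with C6 and its oxygen, which gives `O=[C:6]=[CH2:2]`, ketene. C3 leaves with C4 and its nitrogen, which gives `N=[C:4]=[CH2:3]`, ketenimine. Each product has a middle carbon with two double bonds, and the starting ring had no such carbon. At the transition state the reacting atoms form a ring of four atoms, and they are the ring carbons themselves.

How high is the barrier? I need the conventions before any energy. The level is ωB97M-V/def2-TZVP on geometries from B3LYP-D3(BJ)/def2-SVP in the gas phase throughout; each barrier is counted from the minimum at the reactant end of the path. Zero-point and thermal terms come from the frequencies at B3LYP-D3(BJ)/def2-SVP, at 298.15 K. The first reaction's barrier in kcal/mol: electronic energy 51.6; with zero-point energy 48.8; enthalpy 49.1; free energy (harmonic, 1 atm) 48.5; free energy (low modes after Grimme, 1 M) 48.4.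

Now the second reaction. What goes in? Again one molecule, `N[C:11](O[N:10]=[CH2:1])=[O:7]`. This one is an open chain with no ring. At one end is a methylene carbon, C1, double-bonded to N10. N10 is bonded to an oxygen, and that oxygen is bonded to C11. C11 also carries an amino group and the carbonyl oxygen O7. I read it as a carbamate hung on the oxygen of an oxime.

Which bonds change here? C11-N10 forms. C1-O7 forms. C11-O7 drops to a single bond. C1-N10 drops to a single bond. I commit to that: the chain folds onto itself and gives `N[C:11]12O[N:10]1[CH2:1][O:7]2`. The product has two rings. One ring has four members, one has three members, and they share an edge. The four-membered one holds C11, N10, C1 and O7. The three-membered one holds C11, N10 and the linking oxygen. Both double bonds of the chain are gone. C11 now has four single bonds: to the amino nitrogen, to two oxygens and to N10. Here too the reacting atoms form a ring of four atoms at the transition state.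

What does this barrier come to? For the second reaction, in kcal/mol: 51.4 in electronic energy, 51.6 with zero-point energy, 50.5 as an enthalpy, 53.1 as a free energy (harmonic, 1 atm), 53.0 as a free energy (low modes after Grimme, 1 M).

Now I set the two side by side. On the count of molecules and on hydrogen, the first reaction's one reactant molecule ends as two molecules, the second reaction's stays one; in neither is a hydrogen among the atoms whose bonds form or break. I read the rest off the drawings. In the first reaction a four-membered ring is there at the start and gone at the end. In the second reaction there is none at the start and one at the end. The reacting atoms of the first reaction are all carbons. Those of the second reaction are two carbons, a nitrogen and an oxygen. In the first reaction two single bonds go and two double bonds appear. In the second reaction two double bonds go and two single bonds appear. The two differ in much else as well.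

What does zero-point energy do to each barrier? In the calculation, zero-point energy shifts the first reaction's barrier by -2.8 kcal/mol and the second reaction's by +0.2 kcal/mol; 3.0 kcal/mol lies between the two steps, and the lower one is the first reaction's. And the step from enthalpy to free energy? Going from enthalpy to free energy (harmonic, 1 atm) moves the second reaction's barrier by +2.6 kcal/mol and the first reaction's by -0.6 kcal/mol: the second reaction's step is the higher by 3.2 kcal/mol.

Where do the two zero-point steps lie among other computed reactions of their kinds? Among the 1,588 computed reactions in which one molecule ends as more the zero-point step has a median of -4.2 kcal/mol and its first and last tenth at -6.1 kcal/mol and -2.3 kcal/mol: the first reaction's, -2.8 kcal/mol, lies between these two tenths. +0.2 kcal/mol is the second reaction's zero-point step; the 5,363 computed reactions in which one molecule stays one have a median of -2.2 kcal/mol, with the first tenth at -3.9 kcal/mol and the last at -0.9 kcal/mol: it lies above the last.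

One point on the standard state remains. A move of the standard state from 1 atm to 1 M changes neither free-energy barrier: one species goes in and one saddle point comes out in each reaction.

Next come the two barriers side by side. The two barriers, within 1.0 kcal/mol of each other in electronic energy, lie 4.6 kcal/mol apart in free energy (low modes after Grimme, 1 M), the second reaction's the higher. What do other pairs of this kind show for the zero-point steps? As in 66 of 100 pairs of this kind, the reaction whose molecule ends as more has the lower zero-point step.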